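The forecaster reasoned that the cyano group would be handed from nitrogen to one alkene carbon while the nitrogen bonded to the other alkene carbon. The two reactants are `C[NH:1][C:4]#N` and `C/[CH:7]=[CH:6]\O`, and the single product is `C[C@@H:7]([C@@H:6](O)[C:4]#N)[NH:1]C`. Set side by side, the drawn structures show what must change. In the reactant N1 carries a methyl group, a hydrogen and the cyano carbon C4. In the other reactant C6 bears the hydroxyl group and C7 bears a methyl group. In the product C4-C6 is a new bond, N1-C7 is a new bond, and N1-C4 is lost. The alkene bond C6-C7 drops to a single bond. The four reacting atoms N1, C4, C6 and C7 form a ring of four atoms at the saddle point.

The forecaster argued that the hydroxyl group would push electron density toward C7, so that C7 should be the nucleophilic end of the enol. It reasoned that C7 would nevertheless have to bond to a nitrogen it thought electron rich, while the electrophilic C4 would have to be received by the end it judged less nucleophilic. To the forecaster the polarities of the partners were mismatched, and it expected the barrier to stand above that of a polarity-matched addition. The forecaster thought that the gain of two sigma bonds would be set against much geometric reorganisation, and it expected a central transition state. It expected C4-C6 to be partly formed there, and it expected N1-C7 to be the somewhat longer of the two new contacts.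

The geometry comes before the energies. The calculation gives, for the three bonds that form or break, 1.64 Å for C4-C6 and 2.11 Å for N1-C7 and 1.49 Å for N1-C4 at the transition state. To read these distances as shares of change a convention is needed: charges are IAO charges and bond orders are Wiberg bond orders in the IAO basis, at B3LYP-D3(BJ)/def2-SVP on the data set's geometries. On the carbon-carbon contact, C4-C6 stands at 72% of its change in bond order at the transition state. On the two bonds to nitrogen, N1-C7 stands at 42% of its change in bond order, and N1-C4 stands at 29% of its change in bond order. For the two new bonds the calculation finds that the bond order of C4-C6 at the transition state, 0.73, is larger than that of N1-C7, 0.42. The alkene bond shows a bond order of 1.12 for C6-C7 at the transition state. The calculation also gives a synchronicity of 0.75 at the transition state, and on average the three forming and breaking bonds stand at 48% of their change in bond order at the transition state. The charges at the two ends of the breaking bond are N1 with a charge of -0.30 e and C4 with a charge of 0.14 e.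

The question of height needs its convention too: what follows is electronic energy at B3LYP-D3/TZVP in the gas phase wherever nothing else is named, with each barrier counted from the separate reactants, each as the data set optimised it on its own. The energies are the RGD1 data set's own, at B3LYP-D3/TZVP; the set assigned the saddle point to this reaction with a trained classifier and reports no path followed from it at a DFT level; bond orders and charges are ours, at B3LYP-D3(BJ)/def2-SVP on the data set's geometries. For the forward direction the calculation gives a 49.0 kcal/mol barrier in electronic energy at B3LYP-D3/TZVP in the gas phase (above the separate reactants, each as the data set optimised it on its own). Between the two sides it gives a reaction energy in electronic energy at B3LYP-D3/TZVP in the gas phase (between the molecules of the two sides, each as the data set optimised it on its own) that comes to -16.6 kcal/mol. For the way back it gives a reverse barrier in electronic energy at B3LYP-D3/TZVP in the gas phase (above the product as the data set optimised it on its own) that comes to 65.6 kcal/mol.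

The verdicts can now be taken item by item. On the barrier: the blind forecast of 45.0 kcal/mol for the barrier in electronic energy at B3LYP-D3/TZVP in the gas phase (above the separate reactants, each as the data set optimised it on its own) lies 4.0 kcal/mol under the calculated value. On the position of the saddle point: the blind forecast that the transition state would be central holds: this is a central transition state. On the carbon-carbon distance: the blind forecast of 2.05 Å for C4-C6 at the transition state is 0.41 Å longer than the calculated value. On the nitrogen-carbon distance: the forecast of 2.15 Å for N1-C7 is 0.04 Å longer than the calculated value and counts as a hit.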